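`C[S:5]C1CC1.C[C:3](=[O:9])[O:2][OH:1]`

I start with the sulfur. S5 carries a methyl group and a cyclopropyl ring, and that ring has three carbons. As drawn, S5 has no bond to any oxygen. Now the other molecule, `C[C:3](=[O:9])[O:2][OH:1]`. C3 carries a methyl group. C3 also has a double bond to O9 and a single bond to O2. O2 is bonded to O1, so there is a peroxide link. O1 carries H1, and that hydrogen is the only one on an oxygen.

Next I list what must change. The products are `C[S@@:5](=[O:1])C1CC1` and `C[C:3](=[O:2])[OH:9]`. S5-O1 forms. O1-O2 breaks. O1-H1 breaks. H1-O9 forms. That makes two bonds that form and two that break. O2-C3 rises to a double bond. C3-O9 drops to a single bond. The methyl group on C3 stays where it is, and both groups on S5 stay too.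

As drawn, from left to right, this step is an oxidation of a sulfide or thiophene at sulfur by a peracid.

I take the forecaster's reasoning now, before any numbers. The forecaster reasoned that the sulfur lone pair would attack O1 while O1-O2 stretched. It expected one transition state with H1 still largely on O1. The forecaster argued that the negative charge on O2 would become strong only once O1-O2 was well broken. It reasoned that H1 should slide to O9 during the descent. So O1-O2 should change earlier than O1-H1. The forecaster pictured two stages within one barrier: oxygen transfer and then a proton relay. The forecaster expected an early transition state since the step should be strongly exothermic and the peroxide bond should be weak. The forecaster judged this an easy oxidation and guessed a value for the barrier from that.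

Now I walk the path. I fix my conventions before I read a single point. Barriers are counted from the complex of the two partners; unless something else is named they are given in electronic energy, in the gas phase, at B3LYP-D3(BJ)/def2-SVP. Bond orders are Wiberg bond orders in the IAO basis.

I watch the four bonds that form or break, and I commit to those. I begin at a point close to the reactant end of the stretch. Where do S5, O1, H1 and O9 stand there?

At 4% of the stretch of the path in which the bonds change the electronic energy at B3LYP-D3(BJ)/def2-SVP in the gas phase is 7.6 kcal/mol above the complex of the two partners, with S5-O1 at 2.49 Å (bond order 0.12), H1-O9 at 1.79 Å (0.09), O1-H1 at 0.99 Å (0.75), O1-O2 at 1.52 Å (0.85).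

Next question: where is the top of the climb? The transition state lies at 35% of the stretch of the path in which the bonds change. How high is it? The climb comes out as an 11.9 kcal/mol barrier in electronic energy above the complex of the two partners at B3LYP-D3(BJ)/def2-SVP in the gas phase. Beside it stands a 19.7 kcal/mol barrier in electronic energy above the complex of the two partners at ωB97M-V/def2-TZVP//B3LYP-D3(BJ)/def2-SVP in the gas phase. Concerning the height, the blind forecast of 12.0 kcal/mol for the barrier in electronic energy above the complex of the two partners at B3LYP-D3(BJ)/def2-SVP in the gas phase came out 0.1 kcal/mol too high, which counts as a hit.

What do the bonds look like at the top? I compare each bond on the heavy atoms with O1-H1. At the transition state, O1-O2 is further along than O1-H1. S5-O1 is further along than O1-H1 at the transition state. For the place of the saddle point, the blind forecast that the transition state would be early holds: judged by how far the bond changes have come, the transition state is early.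

My next question is the sequence. Where does each bond reach the midpoint of its change? I take the two bonds at O1 that carry no hydrogen. O1-O2 is half changed at 39% of the stretch of the path in which the bonds change, and S5-O1 is half changed at 50% of that stretch. Then I take the two bonds to H1. H1-O9 is half changed at 88% of that stretch, and O1-H1 is half changed at 90% of that stretch. Along the path H1-O9 and O1-H1 change together. Along the path H1-O9 lags behind O1-O2. As to the sequence, the blind forecast that O1-O2 would change before O1-H1 along the path holds: along the path O1-O2 changes before O1-H1. The forecast that the path would run in two stages does not hold: along the path the bonds change in one stage.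

I want one more look at the same four bonds. I go to a point near the close of the stretch. Which oxygen holds H1 there?

At 99% of the stretch of the path in which the bonds change the electronic energy at B3LYP-D3(BJ)/def2-SVP in the gas phase is 19.4 kcal/mol below the complex of the two partners, with S5-O1 at 1.62 Å (bond order 1.06), H1-O9 at 1.07 Å (0.63), O1-H1 at 1.50 Å (0.22), O1-O2 at 2.33 Å (0.02). The point at 99% of that stretch is not the path's end: its energy stands 23.5 kcal/mol above the minimum at the product end of the path. The calculation finds a -42.9 kcal/mol reaction energy in electronic energy between the minima at the two ends of the path at B3LYP-D3(BJ)/def2-SVP in the gas phase. The def2-SVP basis is too small for the bonds of oxidised sulfur. On the same geometries the more reliable ωB97M-V/def2-TZVP gives this step a reaction energy of -53.3 kcal/mol.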